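`CC(=O)O[C:8]([CH:2]=[CH2:3])=[CH2:4].O=C[C:7](Cl)=[CH2:9]`

Two carbon-carbon bonds have to be made in this step: C3-C9 forms and C4-C7 forms. No bond is broken outright. In the diene `CC(=O)O[C:8]([CH:2]=[CH2:3])=[CH2:4]`, C3 and C4 are the two methylene ends, C2 and C8 are the inner carbons, and C8 bears the acetoxy group. In the second molecule, `O=C[C:7](Cl)=[CH2:9]`, C9 is the methylene end of the double bond, and C7 bears both the chlorine atom and the formyl group. Among the drawn double bonds, C3-C2 drops to a single bond, C8-C4 drops to a single bond, and C9-C7 drops to a single bond, whereas C2-C8 rises to a double bond. The outcome is the cyclohexene `CC(=O)O[C:8]1=[CH:2][CH2:3][CH2:9][C@@:7](Cl)(C=O)[CH2:4]1`, in which C7 has become a stereocentre with four different substituents.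

At the saddle point the reacting atoms form a ring of six atoms; the diene is s-cis there and the approach is exo. This saddle point and the minima on both sides were optimised at B3LYP-D3(BJ)/def2-SVP in the gas phase, and every other level discussed below is a single point on those structures.

What is open is a matter of numbers. How high is the barrier of this cycloaddition at the level of the optimisation? By how much does that number differ when the same structures are evaluated at the remaining levels? What does each of them give for the reaction energy?

A convention comes before any value: energies are given in electronic energy at B3LYP-D3(BJ)/def2-SVP in the gas phase, unless something else is named, and a barrier is counted from the separated molecules. At the geometry's own level the calculation finds a barrier in electronic energy above the separated molecules at B3LYP-D3(BJ)/def2-SVP in the gas phase that comes to 8.9 kcal/mol. The accompanying quantity for the whole step is a reaction energy of -49.4 kcal/mol in electronic energy between the separate, relaxed molecules of the two sides at B3LYP-D3(BJ)/def2-SVP in the gas phase.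

The next level to consider keeps the name of the density functional and exchanges the basis set. The single points yield a barrier in electronic energy above the separated molecules at B3LYP-D3(BJ)/def2-TZVP//B3LYP-D3(BJ)/def2-SVP in the gas phase that comes to 12.5 kcal/mol. Stated as a difference, in electronic energy in the gas phase, the change from B3LYP-D3(BJ)/def2-SVP to B3LYP-D3(BJ)/def2-TZVP//B3LYP-D3(BJ)/def2-SVP raises the barrier, counted from the separated molecules, by 3.6 kcal/mol. For the two sides of the equation there is a reaction energy of -42.5 kcal/mol in electronic energy between the separate, relaxed molecules of the two sides at B3LYP-D3(BJ)/def2-TZVP//B3LYP-D3(BJ)/def2-SVP in the gas phase.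

Two further levels remain, and they share a second density functional. With the basis set of the optimisation retained, the result is a barrier in electronic energy above the separated molecules at ωB97X-D/def2-SVP//B3LYP-D3(BJ)/def2-SVP in the gas phase that comes to 14.3 kcal/mol. Against the geometry's own level, in electronic energy in the gas phase, the change from B3LYP-D3(BJ)/def2-SVP to ωB97X-D/def2-SVP//B3LYP-D3(BJ)/def2-SVP raises the barrier, counted from the separated molecules, by 5.3 kcal/mol. The same single points provide a reaction energy of -56.4 kcal/mol in electronic energy between the separate, relaxed molecules of the two sides at ωB97X-D/def2-SVP//B3LYP-D3(BJ)/def2-SVP in the gas phase.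

The remaining level pairs that second density functional with another basis set. Here the computed value is a barrier in electronic energy above the separated molecules at ωB97X-D/6-311+G(d,p)//B3LYP-D3(BJ)/def2-SVP in the gas phase that comes to 15.6 kcal/mol. For the step as a whole one obtains a reaction energy of -52.4 kcal/mol in electronic energy between the separate, relaxed molecules of the two sides at ωB97X-D/6-311+G(d,p)//B3LYP-D3(BJ)/def2-SVP in the gas phase. As for the difference in the barrier, in electronic energy in the gas phase, the change from B3LYP-D3(BJ)/def2-SVP to ωB97X-D/6-311+G(d,p)//B3LYP-D3(BJ)/def2-SVP raises the barrier, counted from the separated molecules, by 6.7 kcal/mol.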